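`COc1ccc([C:4](=[O:7])[CH:1]=[C:6]=[O:3])cc1.CO[C:9]#[CH:10]>>COc1ccc(-[c:4]2[o:7][c:9](OC)[cH:10][c:6](=[O:3])[cH:1]2)cc1`

`COc1ccc([C:4](=[O:7])[CH:1]=[C:6]=[O:3])cc1.C[C:9]#[CH:10]>>COc1ccc(-[c:4]2[o:7][c:9](C)[cH:10][c:6](=[O:3])[cH:1]2)cc1`

As drawn, from left to right, either reaction is a [4+2] cycloaddition of an alpha-oxoketene with an alkyne to a 4H-pyran-4-one.

The single change between the two structures is the group on C9 of the alkyne: the methoxy member has a methoxy group there, the methyl member a methyl group. In each member, C9 is triple-bonded to C10, and C10 bears a hydrogen. The alkynes are `C#COC` in the methoxy member and `C#CC` in the methyl member. Their partner is the same alpha-oxoketene in both, `COc1ccc([C:4](=[O:7])[CH:1]=[C:6]=[O:3])cc1`. In it, an aryl ring with a methoxy group of its own is bonded to the carbonyl carbon C4, which has a double bond to O7. C4 is also bonded to C1, and C1 has a double bond to C6, the ketene carbon, which has a double bond to O3. That aryl ring and its methoxy group stay the same in both members.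

In both reactions O7-C9 and C6-C10 form, and no bond breaks as drawn. C9-C10 becomes a double bond, O7-C4 drops to a single bond, C1-C6 drops to a single bond, and C4-C1 rises to a double bond. The varied group therefore sits directly on a reacting atom, one that gains a bond to O7. The products are `COc1ccc(-[c:4]2[cH:1][c:6](=[O:3])[cH:10][c:9](OC)[o:7]2)cc1` in the methoxy member and `COc1ccc(-[c:4]2[cH:1][c:6](=[O:3])[cH:10][c:9](C)[o:7]2)cc1` in the methyl member. Each contains a six-membered ring with one oxygen atom in the ring. In each product, C4 bears the aryl ring and C6 bears O3.

For either member a barrier is the height above the separated molecules; which barrier is the lower is said only for gaps over 1.0 kcal/mol; the barriers are given in electronic energy, in the gas phase; each structure is the one optimised at B3LYP-D3(BJ)/def2-SVP, whatever the level of its energy.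

At M06-2X/def2-TZVP the barrier is 10.7 kcal/mol for the methoxy member and 21.2 kcal/mol for the methyl member: the two lie 10.5 kcal/mol apart, and the methoxy member has the lower barrier.

For the methoxy member the barrier at ωB97M-V/def2-TZVP is 10.3 kcal/mol, for the methyl member it is 20.4 kcal/mol: the two lie 10.1 kcal/mol apart, and the methoxy member has the lower barrier.

From M06-2X/def2-TZVP to ωB97M-V/def2-TZVP the methoxy member's barrier moves by -0.4 kcal/mol and the methyl member's by -0.8 kcal/mol; taken as the methyl member's barrier less the methoxy member's, the gap is +10.5 kcal/mol at M06-2X/def2-TZVP and +10.1 kcal/mol at ωB97M-V/def2-TZVP, a move of 0.4 kcal/mol.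

Among 333 counted pairs that 229 reactions of the class form, the same change of level moves a barrier by 0.9 kcal/mol in the median and a pair's gap by 0.3 kcal/mol, sizes without sign; eight of ten gaps move by 0.5 kcal/mol or less; 231 of the pairs have a gap that is called at M06-2X/def2-TZVP: at ωB97M-V/def2-TZVP the order is kept in 212 of these, turned round in none and too close to call in 19; this pair is one of those counted.

For a further pair of this class, what the gap is at M06-2X/def2-TZVP serves as the estimate at ωB97M-V/def2-TZVP, and eight of ten stay within 0.5 kcal/mol of that; a single barrier is another matter: its median move, 0.9 kcal/mol, is at least twice the gap's, 0.3 kcal/mol; how true either level is lies outside these numbers.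

For this pair the gap's move is 0.4 kcal/mol: within the 0.5 kcal/mol that covers eight cases of ten; and the order stands: the lower barrier is the methoxy member's at M06-2X/def2-TZVP and at ωB97M-V/def2-TZVP.

How often such an estimate holds was counted on some computed cases of the class; for further cases it may hold less often.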